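How high is the barrier for this step? Before any energy, turn to the drawing, where a ketone meets a ruthenium hydride complex.

`c1ccc2sc([C:3](C[C@@H]3CN4CCC3CC4)=[O:1])cc2c1.[RuH:5]<-1<-2<-3<-4<-56(<-[cH]7[cH]1[c]2(C(C)C)[cH]3[cH]4[c]75C)<-[NH2:6]CC[N]6S(=O)(c1ccc(C)cc1)=O>>c1ccc2sc([C@@H:3](C[C@@H]3CN4CCC3CC4)[OH:1])cc2c1.[Ru:5]<-1<-2<-3<-4<-56(<-[c]7([cH]1[cH]2[c]5([cH]3[cH]74)C)C(C)C)[NH:6]CC[N]6S(c1ccc(C)cc1)(=O)=O`

The step is the reduction of a carbonyl group by a ruthenium hydride and the amine bound beside it. What sits on the metal? In the starting complex Ru5 carries cymene and a tosylated ethylenediamine. OrbMol v2 (a neural network potential) produced the coordinates and energies. Now read the partners. H5 is the hydride on Ru5, and H6 sits on N6, the amine nitrogen bound to Ru5. C3 is the ketone carbon, double-bonded to O1, and it bears a fused aromatic ring system containing sulfur, along with a methylene group that leads to a bicyclic amine. Which atoms move? As the drawing has it, C3-H5 and O1-H6 form while Ru5-H5 and N6-H6 break. At the finish, then, C3 is the carbon of a secondary alcohol.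

The drawing leaves some questions open. Which way round do the partners meet? The aromatic ring on C3 faces the ring ligand of Ru5, and the opposite arrangement was not computed. What of the two molecules at the outset and at the finish? At the start and at the end the two drawn molecules lie together as one complex. Do H5 and H6 travel in one stage? A stop on the way, at an ion pair in which only the hydride has moved, is not ruled out by this method, and it would mean a second saddle point.

What about the shape? No bond lengths are given for the start and the end, as too few were checked. At the transition state the hydride lies nearer to carbon than to the metal but still bridges both, and the proton is on the move. At the top C3-H5 is 1.21 Å, and at the top Ru5-H5 stands at 2.00 Å. O1-H6 is 1.37 Å at the top, and N6-H6 is 1.14 Å at the top. O1-C3 comes to 1.33 Å at the top, and Ru5-N6 comes to 2.09 Å at the top. The angle Ru5-H5-C3 measures 152° at the top, and the angle N6-H6-O1 is 168° at the top.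

Now turn to the energies. OrbMol v2 was fitted to ωB97M-V/def2-TZVPD, and a small network taught at this level on like steps corrected its electronic energies. Zero-point energy is missing from the electronic energies, while a hydrogen moves in this step. Counting starts at the first minimum, in gas-phase electronic energy. Back to the opening question: the step takes a climb of 17.9 kcal/mol to the saddle point. A single arrangement and conformer of the partners was followed, and a lower one may exist. The second minimum sits 5.6 kcal/mol above the first, which leaves a return barrier of 12.3 kcal/mol. The other steps of the cycle were left out.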